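In `[H]/N=[C:7](\C)[C:9](C)(OO)[OH:8]>>[H]/N=[CH:7]\C.C[C:9](OO)=[O:8]`, C7 carries a methyl group and a double bond to a nitrogen with one hydrogen, and its neighbour C9 carries a methyl group of its own, a hydroperoxy group and the hydroxyl oxygen O8, whose hydrogen is H8. Its class: steps of two public data sets, computed anew, in which bonds between the same elements form, break and change their order in the same pattern.

The reactant `[H]/N=[C:7](\C)[C:9](C)(OO)[OH:8]` is one open-chain molecule with no formal charge on any atom: an imine whose carbon, C7, is bonded directly to the saturated carbon C9. C7 has three neighbours as drawn, namely the nitrogen, its methyl carbon and C9, and it holds no hydrogen. C9 has four neighbours, and two of them are oxygen atoms: O8 and the inner oxygen of the hydroperoxy group. The chain of bonds from H8 to C7 runs through O8 and C9.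

Four bonds change in this step, all among the atoms C7, C9, O8 and H8. O8-H8 breaks and C9-C7 breaks, so the carbon skeleton is cut between the imine carbon and the carbon that bears the oxygens. C7-H8 forms, so H8 passes from oxygen to carbon. C9-O8 rises to a double bond. At the saddle point the reacting atoms form a ring of four atoms. The carbon-nitrogen double bond and the oxygen-oxygen bond are drawn alike on both sides, and both methyl groups and the hydroperoxy group stay on the carbons that carried them. One molecule gives two: `[H]/N=[CH:7]\C` is an imine in which C7 now bears the former H8 where C9 stood, and `C[C:9](OO)=[O:8]` is a peroxy acid in which C9 now bears O8 as a carbonyl oxygen.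

Barriers from the minimum at the reactant end of the path, in electronic energy, in the gas phase, on geometries optimised at B3LYP-D3(BJ)/def2-SVP. The barrier of this step: 80.2 kcal/mol at B3LYP/def2-SVP; 80.7 kcal/mol at B3LYP-D3(BJ)/def2-SVP; the move, +0.5 kcal/mol. Its class, 194 steps computed alike, has a median of 0.0 kcal/mol for that change, with eight of ten from -0.4 kcal/mol to +0.4 kcal/mol: this step lies over the upper end of that span. The class's median move, 0.0 kcal/mol, is small: what counts on a next step of this class computed alike is the allowance: the barrier at B3LYP/def2-SVP with the median added came within 0.4 kcal/mol of the barrier at B3LYP-D3(BJ)/def2-SVP in eight of ten or more of these steps. This step's own sum, 80.2 kcal/mol, misses its barrier at B3LYP-D3(BJ)/def2-SVP by 0.5 kcal/mol: more than the allowance; without the median added the miss is 0.5 kcal/mol; this step is itself among the 194 steps counted.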